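In `C/[N+:4]([CH2-:5])=[CH:1]/C#N.CC(=O)N[CH:3]=[CH2:9]>>CC(=O)N[C@H:3]1[CH2:5][N:4](C)[C@@H:1](C#N)[CH2:9]1`, a cyano group sits on C1, a methyl group on N4, and the nitrogen of an acetamide group on C3. The step drawn here, read from left to right, is a 1,3-dipolar cycloaddition of an azomethine ylide to an alkene.

What does the ylide bring? In `[CH2-:5]/[N+:4](C)=[CH:1]\C#N` the three reacting atoms are C1, N4 and C5. N4 carries the formal positive charge and the methyl group, and it is joined to C1 by a double bond and to C5 by a single bond. C5 is a methylene end with the formal negative charge. C1 bears one hydrogen and the cyano group.

What does the alkene bring? In `[CH2:9]=[CH:3]NC(C)=O` the two reacting atoms are C3 and C9. C3 bears one hydrogen and the acetamide nitrogen, which keeps its own hydrogen and its acetyl group. C9 is a methylene end with nothing on it but two hydrogens.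

Which atoms meet? Two bonds form, both between carbons. C1-C9 forms between the carbon with the cyano group and the methylene end of the alkene. C5-C3 forms between the methylene end of the ylide and the carbon with the acetamide group. C9-C3 and C1-N4 each drop to a single bond. The saddle point of this step has the exo shape.

What is new in `CC(=O)N[C@@H:3]1[CH2:9][C@H:1](C#N)[N:4](C)[CH2:5]1`? It holds a five-membered ring, closed by the two new bonds, and the formal charges are gone. N4 is a neutral amine nitrogen with its methyl group, C5 and C9 are ring methylenes, and C1 and C3 are stereocentres bearing the cyano group and the acetamide group.

Electronic energies in the gas phase, barriers from the complex of the two partners; both levels on geometries from B3LYP-D3(BJ)/def2-SVP. Counted from the separated molecules this step's barrier at B3LYP/def2-SVP is 9.5 kcal/mol: the two first bind to a complex 4.6 kcal/mol below them, and it is from that complex that the climb to the saddle point starts; so the barriers here count from it. Keep basis-set superposition in mind: with a double-zeta basis, partners that sit close use each other's basis functions, so the complex and the saddle point both come out a few kcal/mol too low relative to the separated molecules.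

-2.0 kcal/mol: by so much this step's barrier moves from B3LYP/def2-SVP, 14.1 kcal/mol, to B3LYP-D3(BJ)/def2-SVP, 12.1 kcal/mol. For that change the class's median is -2.1 kcal/mol over 308 steps computed alike; eight of ten lie between -3.2 kcal/mol and -1.3 kcal/mol; this step lies inside that span. For a next step of this class computed alike: add the class's median to the barrier at B3LYP/def2-SVP and allow for 1.1 kcal/mol: in eight of ten or more of these steps the sum lay that near the barrier at B3LYP-D3(BJ)/def2-SVP. For this step the sum is 12.0 kcal/mol and the barrier at B3LYP-D3(BJ)/def2-SVP 12.1 kcal/mol: 0.1 kcal/mol apart, within the allowance; with nothing added the two barriers lie 2.0 kcal/mol apart; this step is itself among the 308 steps counted.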